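At the reactant end of the path stand two molecules, the alcohol `CCCCO` and the carbonyl compound `CC(=O)C(F)F`, and each bond is as drawn on the left of this scheme: `CCC[CH2:1][OH:3].C[C:9](C(F)F)=[O:6]>>CCC[CH:1]=[O:3].C[C@@H:9](C(F)F)[OH:6]`

As drawn, from left to right, this step is an uncatalysed transfer of two hydrogens from an alcohol to a carbonyl group.

Read the left side atom by atom. C1 is the end carbon of a four-carbon chain. It carries H1 and is bonded to O3, and O3 carries H3. In the second molecule, C9 carries a methyl group and a difluoromethyl group and is double-bonded to O6. Now read the right side. The former H1 is bonded to C9 and the former H3 to O6, and C1 and O3 share a double bond in `CCC[CH:1]=[O:3]`. The other molecule on that side is `C[C@H:9]([OH:6])C(F)F`, drawn with one configuration at C9, which now has four different neighbours. Two bonds form, H1-C9 and H3-O6. Two break, H1-C1 and O3-H3. C1-O3 rises to a double bond, and C9-O6 drops to a single bond. The propyl chain on C1 and the two fluorines on the difluoromethyl group stay as drawn on both sides.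

Three things are open: where the transition state lies, how high the barrier is, and how far the four bonds have come at the transition state. For all that comes, energies are given in electronic energy at B3LYP-D3(BJ)/def2-SVP in the gas phase and a barrier is counted from the complex of the two partners, unless something else is named. In the same way, by bond order is meant the Wiberg bond order in the IAO basis, by charge the IAO charge.

Look at the two hydrogens, H1 with C1 and C9, and H3 with O3 and O6. 27% of the way along the stretch of the path in which the bonds change, the electronic energy at B3LYP-D3(BJ)/def2-SVP in the gas phase lies 18.1 kcal/mol above the complex of the two partners; H1-C9 measures 1.69 Å (bond order 0.12), H3-O6 measures 1.51 Å (0.15), H1-C1 measures 1.13 Å (0.81), O3-H3 measures 0.99 Å (0.72).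

Along the path the bonds change in one stage.

Where does the transition state lie? The transition state is reached at 51% of the stretch of the path in which the bonds change.

How high is the barrier? The climb comes out as a 28.8 kcal/mol barrier at B3LYP-D3(BJ)/def2-SVP in the gas phase, in electronic energy, above the complex of the two partners. Beside it stands a 33.0 kcal/mol barrier at ωB97M-V/def2-TZVP//B3LYP-D3(BJ)/def2-SVP in the gas phase, in electronic energy, above the complex of the two partners.

What do H1-C9, H3-O6, H1-C1 and O3-H3 measure at the transition state? 51% of the way along the stretch of the path in which the bonds change, the electronic energy at B3LYP-D3(BJ)/def2-SVP in the gas phase lies 28.8 kcal/mol above the complex of the two partners; H1-C9 measures 1.33 Å (bond order 0.46), H3-O6 measures 1.22 Å (0.41), H1-C1 measures 1.35 Å (0.46), O3-H3 measures 1.16 Å (0.47).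

How far have the four bonds come by then? The four forming and breaking bonds have made 49% of their change in bond order at the transition state, on average: by that measure (under 40% early, over 60% late) it is central; where it lies on the way, in per cent of the stretch, is another measure.

Now follow H1 on to C9 and H3 on to O6. 100% of the way along the stretch of the path in which the bonds change, the electronic energy at B3LYP-D3(BJ)/def2-SVP in the gas phase lies 10.5 kcal/mol above the complex of the two partners; H1-C9 measures 1.10 Å (bond order 0.86), H3-O6 measures 0.98 Å (0.77), H1-C1 measures 1.80 Å (0.07), O3-H3 measures 1.68 Å (0.10). The path goes on beyond the point at 100% of that stretch: the energy there is still 12.9 kcal/mol above the minimum at the product end of the path. The calculation gives a reaction energy of -2.4 kcal/mol at B3LYP-D3(BJ)/def2-SVP in the gas phase, in electronic energy, between the minima at the two ends of the path.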